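Both members share one open chain, drawn for the hydrogen member as `C/[N:8]=[C:5](C)/[CH:1]=[CH:4]/C` and for the amino member as `C/[N:8]=[C:5](C)/[C:1](N)=[CH:4]/C`. N8 bears a methyl group and is doubly bonded to C5, which bears a methyl group as well. C5 is joined to C1, and C1 is doubly bonded to C4, the chain end with its own methyl group. In the step, C4-N8 forms and closes a ring of four atoms, N8, C5, C1 and C4. C1-C4 drops to a single bond, C5-N8 drops to a single bond, and the bond from C5 to C1 rises to a double bond, as the products `C[C:5]1=[CH:1][CH:4](C)[N:8]1C` and `C[C:5]1=[C:1](N)[CH:4](C)[N:8]1C` show. The one change sits on C1, which carries a hydrogen in one member and an amino group in the other. C1 takes no part in the new bond itself. It stands next to C4, one end of that bond, and next to C5.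

From the structures the forecaster reasoned, mistakenly, that the lone pair of the amino group would be conjugated through the whole open chain as far as N8; the group is in fact cross-conjugated with the imine, so its lone pair spreads onto C4 but not onto N8. The forecaster thought that the supposed conjugation through the chain would stabilise the open reactant. It reasoned that the twisting of C4 at the transition state would cut this conjugation off, and that the amino group would then stabilise the developing ring double bond to a smaller degree. The forecaster judged that an easier twist at C4 would be a secondary counter effect. The barrier of the amino member should therefore come out above that of the hydrogen member.

For the energies, the level is ωB97M-V/def2-TZVP//B3LYP-D3(BJ)/def2-SVP in the gas phase and the energies are given in electronic energy, unless something else is named; a barrier is counted from the minimum at the reactant end of the path. On the barriers, the blind forecast that the hydrogen member would have the lower barrier does not hold: the barrier in electronic energy above the minimum at the reactant end of the path at ωB97M-V/def2-TZVP//B3LYP-D3(BJ)/def2-SVP in the gas phase for the hydrogen member, 43.1 kcal/mol, and that for the amino member, 42.7 kcal/mol, are about the same. Set side by side, the barrier in electronic energy above the minimum at the reactant end of the path at ωB97M-V/def2-TZVP//B3LYP-D3(BJ)/def2-SVP in the gas phase of the amino member and that of the hydrogen member lie 0.4 kcal/mol apart, which counts as about the same.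

The transition states come next. For what follows, charges are IAO charges and bond orders are Wiberg bond orders in the IAO basis, at B3LYP-D3(BJ)/def2-SVP. C4 is the neighbour of the varied position, and the calculation finds that the charge on C4 at the transition state of the hydrogen member, 0.03 e, is more positive than that at the transition state of the amino member, -0.01 e. At the other end of the new bond, the charge on N8 at the transition state of the hydrogen member, -0.29 e, and that at the transition state of the amino member, -0.28 e, are about the same. As for the place along the path, the transition state is central in both members. For the end of the step, the calculation gives that the reaction energy in electronic energy between the minima at the two ends of the path at ωB97M-V/def2-TZVP//B3LYP-D3(BJ)/def2-SVP in the gas phase for the amino member, 11.4 kcal/mol, is lower than that for the hydrogen member, 13.1 kcal/mol. At the level of the geometries themselves the calculation gives a barrier of 42.8 kcal/mol in electronic energy above the minimum at the reactant end of the path at B3LYP-D3(BJ)/def2-SVP in the gas phase for the hydrogen member. Its counterpart is a barrier of 41.5 kcal/mol in electronic energy above the minimum at the reactant end of the path at B3LYP-D3(BJ)/def2-SVP in the gas phase for the amino member.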